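Put yourself in the forecaster's seat, with only the drawn structures in front of you. The forecaster thought of the step at once as an elimination in which one carbon gives up two of its partners. What do the structures say? The reactant is `CC(C)CCN`, drawn with its labels as `CC(C)[CH2:5][CH2:2][NH2:4]`. C2 carries the amino nitrogen N4, the hydrogen H2 and the methylene carbon C5. On the product side you find `[CH-:2]=[NH2+:4]` and `CC(C)[CH3:5]`. To get there, C2-C5 breaks, C2-H2 breaks, and C5-H2 forms. The whole event reads `CC(C)[CH2:5][CH2:2][NH2:4]>>[NH2+:4]=[CH-:2].CC(C)[CH3:5]`.

How did the reasoning go on from there? The forecaster reasoned that two bonds are given up while a single new one is made. It reasoned further that C2 is left with fewer partners than a carbon normally has, so the barrier should be very high. The forecaster argued that the lone pair on the neighbouring nitrogen would stabilise the carbon left behind, and that this should take something off the barrier. The branched alkyl end was thought to change next to nothing. From a costly step of this kind the forecaster inferred that the transition state would be late. It pictured H2 as already closer to C5 than to C2, so the old bond to C2 should be stretched a long way and the new bond to C5 should be the shorter of the two.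

Now turn to the optimised saddle point, and start with the migrating hydrogen. Where does it sit with respect to its new partner? The calculation finds a C5-H2 distance of 1.26 Å at the transition state. On that distance, the forecast of 1.32 Å for C5-H2 was 0.06 Å too long, which counts as a hit. And the bond it is leaving? In the reactant you have a C2-H2 distance of 1.10 Å at the reactant end of the path, and the saddle point shows a C2-H2 distance of 1.31 Å at the transition state. The forecast of 1.48 Å for C2-H2 was 0.17 Å too long. The third side of the triangle of C2, H2 and C5 is the carbon-carbon bond, and here the optimised structures have a C2-C5 distance of 1.54 Å at the reactant end of the path and a C2-C5 distance of 1.97 Å at the transition state. The vibration that carries the molecule over the top has a single imaginary frequency of 1149i cm-1, and of the stretching of the three forming and breaking bonds in the imaginary mode, C5-H2 makes up 56%.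

How high is the climb? A word on conventions before any energy: barriers are counted from the minimum at the reactant end of the path; unless something else is named they are given in electronic energy, in the gas phase, at ωB97M-V/def2-TZVP//B3LYP-D3(BJ)/def2-SVP. With that settled, the computed result is a 97.2 kcal/mol barrier in electronic energy above the minimum at the reactant end of the path at ωB97M-V/def2-TZVP//B3LYP-D3(BJ)/def2-SVP in the gas phase. Set against this value, the blind forecast of 88.0 kcal/mol for the barrier in electronic energy above the minimum at the reactant end of the path at ωB97M-V/def2-TZVP//B3LYP-D3(BJ)/def2-SVP in the gas phase was 9.2 kcal/mol too low. The far side of the path lies at a 52.2 kcal/mol reaction energy in electronic energy between the minima at the two ends of the path at ωB97M-V/def2-TZVP//B3LYP-D3(BJ)/def2-SVP in the gas phase.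

The question that remains is how far the bonds have come when the molecule stands at the top. You need one definition for it: by bond order is meant the Wiberg bond order in the IAO basis, by charge the IAO charge, at B3LYP-D3(BJ)/def2-SVP. Take the bonds one at a time. For the new bond, C5-H2 stands at 49% of its change in bond order at the transition state. For the old bond to hydrogen, C2-H2 stands at 52% of its change in bond order. For the carbon-carbon bond, C2-C5 stands at 57% of its change in bond order. The bond to nitrogen lies outside the three-membered ring of reacting atoms, and the calculation has C2-N4 with a bond order of 1.27. Over the ring itself, the three forming and breaking bonds have made 53% of their change in bond order on average. As to where on the path the saddle point lies, the blind forecast that the transition state would be late does not hold: the saddle point is central.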